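The first thought on seeing these structures is of what joins what: `FC(F)(F)/[CH:2]=[CH:4]/[CH:3]=[CH2:6].O=C[C:7](Cl)=[CH2:1]>>O=C[C@:7]1(Cl)[CH2:6][CH:3]=[CH:4][C@H:2](C(F)(F)F)[CH2:1]1`. The step drawn here, read from left to right, is a Diels-Alder reaction. Partner A is `[CH2:6]=[CH:3]/[CH:4]=[CH:2]/C(F)(F)F`, which bears C2, C3, C4 and C6, and partner B is `[CH2:1]=[C:7](Cl)C=O`, which bears C1 and C7.

Reading the drawing is the easy part. The trifluoromethyl group stands on C2 at one end of the four-carbon chain, and C6 is a plain methylene end at the other. On partner B, C7 carries both the chlorine and the formyl group, and C1 is a methylene end with nothing on it. In the product, C6-C7 and C2-C1 are new bonds and a six-membered ring has closed. C3-C4 rises to a double bond, C6-C3 and C4-C2 drop to single bonds, and C7-C1 drops to a single bond as well.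

From the structures one would expect the formyl group to pull electron density out of partner B. The chlorine on C7 should add a little more of the same pull. The forecaster reasoned that the trifluoromethyl group would deactivate partner A and make it a weaker nucleophile. The forecaster concluded that both partners would be electron-poor, so the barrier should stand noticeably above that of a plain diene with a simple unsaturated aldehyde. The forecaster assumed that bringing two molecules together should add a large entropic cost on top.

On the two new bonds, the forecaster argued that C7 would bear the developing negative charge and that it would be the harder carbon to reach. C6-C7 should therefore lag well behind and stay long at the saddle point. C1, the unsubstituted end, should be attacked much more readily by C2, and C2-C1 should be short at the saddle point. The trifluoromethyl group was thought to retard C2-C1 slightly, and it should not be enough to invert the order. The forecaster pictured a moderately exothermic ring closure, and it reasoned that the average of the two bonds should place the transition state centrally on the path.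

Now the calculation, starting with the geometry. The saddle point examined here is the endo one, with the formyl group s-cis to the C7-C1 double bond, and it has a single imaginary frequency of 444i cm-1. At the substituted carbon of partner B, the optimised structure has C6-C7 at 2.56 Å at the transition state. The forecast of 2.60 Å for C6-C7 proved 0.04 Å too long, which counts as a hit. At the methylene end of partner B, the same structure has C2-C1 at 2.06 Å. The forecast of 2.15 Å for C2-C1 proved 0.09 Å too long, which counts as a hit. For comparison, the closed ring has C6-C7 at 1.55 Å at the product end of the path and C2-C1 at 1.54 Å.

How high is the climb to that geometry? Unless something else is named, an energy here is a free energy (low modes after Grimme, 1 atm) at ωB97M-V/def2-TZVP on geometries from B3LYP-D3(BJ)/def2-SVP in the gas phase and a barrier is counted from the separated molecules. Over the whole step the calculation has a reaction energy of -29.9 kcal/mol in free energy (low modes after Grimme, 1 atm) between the separate, relaxed molecules of the two sides at ωB97M-V/def2-TZVP//B3LYP-D3(BJ)/def2-SVP in the gas phase. The climb itself comes out as a barrier of 32.4 kcal/mol in free energy (low modes after Grimme, 1 atm) above the separated molecules at ωB97M-V/def2-TZVP//B3LYP-D3(BJ)/def2-SVP in the gas phase. The blind forecast of 31.0 kcal/mol for the barrier in free energy (low modes after Grimme, 1 atm) above the separated molecules at ωB97M-V/def2-TZVP//B3LYP-D3(BJ)/def2-SVP in the gas phase proved 1.4 kcal/mol too low, which counts as a hit.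

Next, what passes between the two molecules on the way up. By bond order is meant the Wiberg bond order in the IAO basis, by charge the IAO charge, at B3LYP-D3(BJ)/def2-SVP. On the orbital side, the gap from the HOMO of partner B to the LUMO of partner A at B3LYP-D3(BJ)/def2-SVP, 5.9 eV, is larger than the gap from the HOMO of partner A to the LUMO of partner B at B3LYP-D3(BJ)/def2-SVP, 4.8 eV. At the saddle point itself, partner A has given up 0.11 e of charge at the transition state, and partner B has taken up 0.11 e of charge at the transition state.

That leaves the question of where on the path the saddle point stands. The path has a single stage. The new bonds show a C6-C7 bond order of 0.21 at the transition state and a C2-C1 bond order of 0.46. The old carbon frame of partner A shows a C3-C4 bond order of 1.36, a C6-C3 bond order of 1.58 and a C4-C2 bond order of 1.41, and the alkene of partner B shows a C7-C1 bond order of 1.42. The motion across the saddle point tells the same two bonds apart: of the stretching of the two forming bonds in the imaginary mode, C2-C1 makes up 71%. Bond by bond, C6-C7 has made 22% of its change in bond order at the transition state, and C2-C1 has made 46% of its change in bond order. Over the pair, the two forming bonds have made 34% of their change in bond order on average. The blind forecast that the transition state would be central does not hold: the saddle point is early.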